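`Cc1cc[c:7]([N:8]=[N+:9]=[N-:6])[n:4]c1`

N4-N6, C7-N8 and N9-N6: these are the bonds to read off the reaction as drawn, `Cc1cc[c:7]([N:8]=[N+:9]=[N-:6])[n:4]c1>>Cc1cc[c:7]2[n:8][n:9][n:6][n:4]2c1`. As drawn, from left to right, this step is an azide-tetrazole ring closure. What is the molecule on the left? You have a pyridine, a six-membered ring that holds one nitrogen and carries two substituents. The ring nitrogen is N4, and its neighbour C7 carries the azide group. Where is the methyl group? Walk round the ring from N4 in the other direction: you meet a ring carbon with one hydrogen, then the carbon with the methyl group. Now look at the azide, a chain of three nitrogens. N8 sits on C7 through a single bond and shares a double bond with N9. N9, in the middle, has a formal positive charge and shares a second double bond with N6. N6, at the end of the chain, has a formal negative charge. What has to happen? N4-N6 forms, and this new bond joins the end of the chain to the ring nitrogen. Which bond breaks as drawn? None does. C7-N8, single in the azide, gains double-bond character in the drawn product. N9-N6 is the third bond on the list, and it ends up inside the new ring. And the product, `Cc1cc[c:7]2[n:8][n:9][n:6][n:4]2c1`? It holds a new five-membered ring, fused to the six-membered ring. The atoms of that new ring are C7, N8, N9, N6 and N4. N4 now bears N6 as a third ring neighbour, and the formal charges on N9 and N6 are gone. The methyl group stands on the same ring carbon as in the reactant.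

The geometries come from B3LYP-D3(BJ)/def2-SVP; the barriers, electronic energies in the gas phase, count from the reactant at its lowest located minimum. This step's barrier is 20.3 kcal/mol at B3LYP-D3(BJ)/def2-SVP and 20.2 kcal/mol at B3LYP-D3(BJ)/def2-TZVP: it moves by -0.1 kcal/mol. The class's own record, 355 steps computed alike: a median move of -0.1 kcal/mol, eight of ten from -0.5 kcal/mol to +0.7 kcal/mol: this step lies inside that span. The class's median move, -0.1 kcal/mol, is small: what counts on a next step of this class computed alike is the allowance: the barrier at B3LYP-D3(BJ)/def2-SVP with the median added came within 0.8 kcal/mol of the barrier at B3LYP-D3(BJ)/def2-TZVP in eight of ten or more of these steps. On this step itself 20.3 kcal/mol with the median added gives 20.2 kcal/mol, 0.0 kcal/mol from the 20.2 kcal/mol at B3LYP-D3(BJ)/def2-TZVP: within that allowance.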